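The bonds to be made and broken carry their atom labels in the drawn reaction: `C1CC1[C:9]([CH:2]=[CH2:7])=[O:4].C1[CH:3]=[CH:1]1>>C1CC1[C:9]1=[CH:2][CH2:7][C@@H:3]2C[C@@H:1]2[O:4]1`. The step drawn here, read from left to right, is a hetero-Diels-Alder reaction of a heterodiene with an alkene. Two molecules stand on the left. One is `[CH2:7]=[CH:2][C:9](=[O:4])C1CC1`, cyclopropyl vinyl ketone. Its carbonyl carbon C9 is double-bonded to O4 and carries a cyclopropyl group, and C7 is the methylene end of the vinyl group. The chain O4, C9, C2, C7 is the heterodiene. The other molecule is `[CH:1]1=[CH:3]C1`, cyclopropene, and its double bond C3-C1 is the alkene, held in a three-membered ring closed by a methylene group. One molecule stands on the right, `[CH:2]1=[C:9](C2CC2)[O:4][C@H:1]2C[C@H:3]2[CH2:7]1`. C7-C3 is a new bond, joining the methylene end of the heterodiene to one alkene carbon. O4-C1 is the other new bond, joining the oxygen to the second alkene carbon. No bond breaks outright. C7-C2 drops to a single bond, C9-O4 drops to a single bond, and C3-C1 drops to a single bond. C2-C9 rises to a double bond. The new ring has six atoms, and it shares C3-C1 with the three-membered ring. O4 is now an ether oxygen. C3 and C1 each bear one hydrogen and are stereocentres in the product as drawn. Throughout this class two molecules become one; a single level serves throughout, B3LYP-D3(BJ)/def2-SVP in the gas phase, for geometries and harmonic frequencies too; for both reaction energies the reactant side's energy is taken off the product side's: a difference between the separate, relaxed molecules of the two sides. In electronic energy the reaction energy is -54.5 kcal/mol, with zero-point energy -48.6 kcal/mol: this step's correction comes to +5.9 kcal/mol. Every vibration keeps some energy even at absolute zero, its zero-point energy; two molecules end as one, so free motion has turned into further vibrations, and the product side holds more zero-point energy. Class aside, over 22,029 computed steps in which two molecules become one, none larger than 28 non-hydrogen atoms, the median of the corrections is +4.5 kcal/mol and four in five fall between +3.4 kcal/mol and +5.6 kcal/mol; where no class is known, add 4.5 kcal/mol to the electronic reaction energy and keep a margin of 1.1 kcal/mol. That count is mostly of cycloadditions, though, and a whole class of any kind can lie outside its margin. Counting this class alone, 174 steps give a median correction of +5.3 kcal/mol, four in five between +4.9 kcal/mol and +6.0 kcal/mol; this step lies inside that range. The class's rule gives a further step's reaction energy with zero-point energy as its electronic reaction energy plus 5.3 kcal/mol, give or take 0.7 kcal/mol, that range's farthest reach from its median; neither margin says how accurate a reaction energy is at this level: each measures the spread of the correction. For this step the count of molecules alone leads to -50.0 kcal/mol, the calculation to -48.6 kcal/mol: a gap of 1.4 kcal/mol, outside the count's margin of 1.1 kcal/mol. By the class's rule the estimate is -54.5 kcal/mol plus 5.3 kcal/mol, or -49.2 kcal/mol: a gap of 0.6 kcal/mol to the computed -48.6 kcal/mol, inside that rule's margin of 0.7 kcal/mol; on this step the class's rule is the closer of the two.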